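`CCCCCCOc1cc[c:3](-[n:2]2cn[n:8][c:5]2-[c:4]2[c:6](F)ccc[cH:7]2)cc1`
`O=C(Nc1ccc2ccccc2n1)c1c[n:11][n:12](-[c:9]2[c:14](F)ccc[c:16]2[F:15])[c:10]1[CH3:13]`
`N#Cc1cc[c:18](-[c:21]2cc(OCC3CCNCC3)c[n:17][c:24]2-[c:23]2[c:19](F)cc(F)c[cH:22]2)cc1`

We begin with a five-membered triazole ring holding three nitrogens, bonded through C5 to C4 of a six-membered benzene ring; a further benzene ring hangs from the triazole through C3, with a hexyloxy chain on the carbon opposite C3: `CCCCCCOc1cc[c:3](-[n:2]2cn[n:8][c:5]2-[c:4]2[c:6](F)ccc[cH:7]2)cc1`, which we call case A. The source of both energies and geometries is a neural network potential, OrbMol v2. We mark C5-C4 as the axis and look at its neighbours. Around C5-C4 of case A, N8 is bare, N2 bears an aryl ring, C7 bears a hydrogen and C6 bears a fluorine.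

Next we draw a five-membered pyrazole ring with two adjacent nitrogens, bonded through N12 to C9 of a six-membered benzene ring, while an amide arm leaves the pyrazole carbon beside C10 and ends on a quinoline ring: `O=C(Nc1ccc2ccccc2n1)c1c[n:11][n:12](-[c:9]2[c:14](F)ccc[c:16]2[F:15])[c:10]1[CH3:13]`, which we call case B. Here N12-C9 is the axis, with a nitrogen at one end and a carbon at the other. Of the four atoms beside the axis of case B, C14 bears a fluorine, C16 bears a fluorine, C10 bears a methyl group and N11 is bare.

Our third drawing starts from a six-membered pyridine ring, bonded through C24 to C23 of a benzene ring that carries a second fluorine opposite C23; a cyanophenyl ring sits on the pyridine, and an ether arm ends in a piperidine ring: `N#Cc1cc[c:18](-[c:21]2cc(OCC3CCNCC3)c[n:17][c:24]2-[c:23]2[c:19](F)cc(F)c[cH:22]2)cc1`, which we call case C. We mark C24-C23 as the axis. Of the four atoms beside the axis of case C, N17 is bare, C21 bears an aryl ring, C22 bears a hydrogen and C19 bears a fluorine. In each the step is a turn about the bond that joins two aromatic rings, through the flat form. No bond forms or breaks along the way, and start and end are drawn alike. How do the three barriers rank?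

We walk case A through the motion first, with one hand on each ring. The twist of one ring against the other of case A goes from about 60° in the starting form to 0° at the top of the barrier and to about 55° in the final form. At the top of the barrier N2 of case A faces C7 and N8 faces C6. On the edge where N2 of case A faces C7, the closest contact at the top of the barrier is C3···H7 at 2.32 Å. C3-N2 of case A turns as well on the way.

Now we move to case B and turn its two rings by hand. At the top of the barrier the twist about N12-C9 of case B comes to 1°; it is about 70° in the starting form and about 70° in the final form. At the top of the barrier C10 of case B faces C16 and N11 faces C14. Where C10 of case B passes C16, the nearest approach is H13···F15 at 2.26 Å.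

Case C comes last on the board. The twist of one ring against the other of case C is about 60° in the starting form, 0° at the top of the barrier and about 60° in the final form. Going through the plane brings C21 of case C past C22 and N17 past C19. On the edge where C21 of case C faces C22, the closest contact at the top of the barrier is C18···H22 at 2.21 Å. C18-C21 of case C turns as well on the way. The potential aims to copy ωB97M-V with def2-TZVPD. We clear a column beside the drawings and write the energies there.

Gas-phase electronic energy is meant, measured from the starting form. At the top of the column we write a 3.8 kcal/mol barrier for case A. A single starting conformer stands behind each barrier. End minus start of case A is 0.0 kcal/mol, too little to call one the lower. Under that entry we add a barrier of 17.1 kcal/mol for case B. The end of case B lies at 0.1 kcal/mol against the start, which counts as level. The column ends with a 9.4 kcal/mol barrier for case C. The end minus the start of case C comes to 0.0 kcal/mol, and the two count as level. Each molecule has one computed transition state here, and more may exist. We now read the column from top to bottom and put the three entries in sequence. Ranked by rising barrier: case A, case C, case B. We add one caution beside the column before we put down the pen. These are different molecules, so a gap in barrier need not come from the axis alone.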